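The reactant `NC(C=O)C(O)CO` is a chain of four carbon atoms. With labels it is written `N[CH:4]([CH:7]=O)[CH:2](O)[CH2:1]O`. C4 carries an amino group and the formyl carbon C7. Its neighbour C2 carries a hydroxyl group and is joined to C1, a methylene carbon with a hydroxyl group of its own. The products are `N/[CH:4]=[CH:2]\O` and `O=[CH:7][CH2:1]O`. Reading the two sides against each other gives the bookkeeping of the step. C1-C7 forms. C2-C1 breaks. C4-C7 breaks. C2-C4, drawn single in the reactant, rises to a double bond in the first product. The formyl group therefore leaves C4 and ends on C1, and the chain is cut into two fragments. The reacting atoms C1, C2, C4 and C7 form a ring of four atoms at the transition state.

From the structures alone the forecaster reasoned as follows. A ring of four reacting centres was thought to offer poor overlap, and with neither acid nor base at hand the step should be costly. The forecaster argued that the amino group on C4 and the hydroxyl group on C2 would feed the developing double bond, and that the hydroxyl group on C1 could support positive character there. It thought that this help would leave the barrier very high all the same. The forecaster judged the transfer of the formyl group to be the part with the best electronic support, since C4 bears the amino group and could tolerate the departure of C7. The bond C2-C1 was expected to have no such help and to give way afterwards. The forecaster concluded that the transition state would be central, and that the path would show one phase of formyl transfer and a second phase of cleavage.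

Now the path itself, from the reactant end to the product end. For what follows, the level is B3LYP-D3(BJ)/def2-SVP in the gas phase and the energies are given in electronic energy, unless something else is named; a barrier is counted from the minimum at the reactant end of the path. As to the descriptors, the charges are IAO charges and the bond orders are of Wiberg's kind, in the IAO basis. The place to look at is the top of the profile, where all three single bonds of the ring of four can be inspected side by side: at 44% of the stretch of the path in which the bonds change the electronic energy at B3LYP-D3(BJ)/def2-SVP in the gas phase is 69.1 kcal/mol above the minimum at the reactant end of the path, with C1-C7 at 1.96 Å (bond order 0.52), C2-C1 at 2.32 Å (0.25), C4-C7 at 1.59 Å (0.84). This point is the saddle point, and the climb to it comes out as a barrier of 69.1 kcal/mol in electronic energy above the minimum at the reactant end of the path at B3LYP-D3(BJ)/def2-SVP in the gas phase. A single-point energy on the same geometry yields a barrier of 74.5 kcal/mol in electronic energy above the minimum at the reactant end of the path at ωB97M-V/def2-TZVP//B3LYP-D3(BJ)/def2-SVP in the gas phase. On the height, the blind forecast of 65.0 kcal/mol for the barrier in electronic energy above the minimum at the reactant end of the path at B3LYP-D3(BJ)/def2-SVP in the gas phase lies 4.1 kcal/mol under the calculated value. Concerning the location of the saddle point, the blind forecast that the transition state would be central holds: judged by how far the bond changes have come, the transition state is central.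

What remains to be asked is how the two breaking bonds stand to each other. C2-C1 is further along than C4-C7 at the transition state. The midpoints of their changes can be set side by side: C2-C1 reaches half of its change at 30% of the stretch of the path in which the bonds change, and C4-C7 reaches half of its change at 72% of that stretch. The blind forecast that C4-C7 would change before C2-C1 along the path does not hold: along the path C4-C7 lags behind C2-C1. For the new bond and the old bond of the formyl carbon, along the path C1-C7 changes before C4-C7. With regard to the number of phases, the blind forecast that the path would run in two stages does not hold: along the path the bonds change in one stage.

The last thing to inspect is the product end of the stretch, where the separation of C7 from C4 and the state of the new bond to C1 can be seen: at 99% of the stretch of the path in which the bonds change the electronic energy at B3LYP-D3(BJ)/def2-SVP in the gas phase is 28.3 kcal/mol above the minimum at the reactant end of the path, with C1-C7 at 1.53 Å (bond order 0.97), C2-C1 at 2.76 Å (0.00), C4-C7 at 2.29 Å (0.16).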